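`CC(C)(c1cccc(Cl)c1)[C:4]#[CH:1].C[S:5][OH:3]`

Two bonds have to be made, C4-H3 and C1-S5, and one has to be broken, O3-H3, in the reaction `CC(C)(c1cccc(Cl)c1)[C:4]#[CH:1].C[S:5][OH:3]>>CC(C)(c1cccc(Cl)c1)/[CH:4]=[CH:1]/[S@:5](C)=[O:3]`.

The step drawn here, read from left to right, is a syn addition of a sulfenic acid to an alkyne over five centres, giving the vinyl sulfoxide.

What stands on the left? Two molecules. One is the alkyne `[CH:1]#[C:4]C(C)(C)c1cccc(Cl)c1`, with C1 as its terminal carbon, which carries one hydrogen of its own. Its other alkyne carbon, C4, is attached to a quaternary carbon bearing two methyl groups and a phenyl ring with chlorine in the meta position. The second molecule is the sulfenic acid `C[S:5][OH:3]`, in which S5 bears a methyl group and is bound to the hydroxyl oxygen O3, the carrier of H3.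

What stands on the right? One molecule, the vinyl sulfoxide `C[S@](=O)/C=C/C(C)(C)c1cccc(Cl)c1`.

Where does each part of the acid end up? Sulfur is attached at the terminal alkyne carbon, and the hydrogen from oxygen is attached at the internal one, next to the quaternary carbon.

What becomes of the carbon-carbon link? C4-C1 is drawn triple on the left and double on the right. Across that double bond, H3 and S5 are drawn on the same side, and the quaternary carbon lies opposite S5.

What becomes of sulfur and oxygen? O3 has lost its hydrogen and is drawn with a double bond to S5. The product is drawn with one defined configuration at S5, which is a stereocentre.

The two reaction energies told here are taken between the separate, relaxed molecules of the two sides, as the product side's energy less the reactant side's; the geometries, the harmonic frequencies and the energies all come from one level, B3LYP-D3(BJ)/def2-SVP in the gas phase; the class is one in which two molecules become one.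

For this step the calculation gives a reaction energy of -26.5 kcal/mol in electronic energy and of -23.6 kcal/mol with zero-point energy: its correction is +2.9 kcal/mol.

Joining two molecules into one turns part of their free motion into vibrations; each vibration holds zero-point energy even at absolute zero, and the product side carries more of that energy.

Over 22,029 computed steps of every class in which two molecules become one (up to 28 non-hydrogen atoms), the corrections have their median at +4.5 kcal/mol; +3.4 kcal/mol to +5.6 kcal/mol holds four in five; where no class is known, add 4.5 kcal/mol to the electronic reaction energy and keep a margin of 1.1 kcal/mol. That count is mostly of cycloadditions, though, and a whole class of any kind can lie outside its margin.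

Counting this class alone, 289 steps give a median correction of +2.9 kcal/mol, four in five between +2.7 kcal/mol and +3.1 kcal/mol; this step lies inside that range.

To estimate the reaction energy with zero-point energy of a further step of this class, add 2.9 kcal/mol to its electronic reaction energy and allow 0.2 kcal/mol, as far as that range reaches from the median; both margins are on the correction between the two kinds of energy, neither on the level's own error.

On this step, by the count of molecules alone, -26.5 kcal/mol plus 4.5 kcal/mol gives -22.0 kcal/mol, 1.6 kcal/mol from the computed -23.6 kcal/mol: outside the count's margin of 1.1 kcal/mol.

With the class's median, -26.5 kcal/mol plus 2.9 kcal/mol, the estimate for this step, -23.6 kcal/mol, meets the computed value to the tenth; on this step the class's rule is the closer of the two.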